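`C[C:7](C)([C:6]#[CH:4])[O:5][S@@:1](=O)C(F)(F)F>>C[C:7](C)=[C:6]=[CH:4][S:1](=O)(C(F)(F)F)=[O:5]`

`C[C:7](C)([C:6]#[CH:4])[O:5][S@@:1](=O)C#N>>C[C:7](C)=[C:6]=[CH:4][S:1](=O)(C#N)=[O:5]`

Taken from left to right as drawn, the one reaction is a [2,3] rearrangement of a propargyl sulfinate to an allenyl sulfone and so is the other.

The trifluoromethyl member and the cyano member share one reacting frame. On the left-hand side of each stands a sulfinate ester: C7 carries two methyl groups, the alkyne carbon C6 and the oxygen O5; C6 is triply bonded to the terminal carbon C4, which bears a hydrogen; O5 links C7 to the sulfur S1, and S1 also has a doubly bonded oxygen. On the right-hand side of each stands an allenyl sulfone: the chain of C7, C6 and C4 ends at S1, which bears two doubly bonded oxygens. In both reactions the new bond is C4-S1, and the bond that is lost is C7-O5. C6-C7 rises to a double bond, O5-S1 rises to a double bond, and C4-C6, triple on the left-hand side, is double on the right-hand side. The one group that is changed is the group on S1: trifluoromethyl in the trifluoromethyl member, cyano in the cyano member. On each side it is bonded directly to S1, an atom whose bonds change.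

Which member has the lower, that is the more negative, reaction energy is said only for differences above 1.0 kcal/mol; the structures of reactants and products were optimised once, at B3LYP-D3(BJ)/def2-SVP, and both levels use them; the reaction energies compared are electronic ones, for the gas phase; right-hand side less left-hand side, taken between the reactant and the product, each at its lowest located minimum: that is either member's reaction energy.

For the reaction energy at B3LYP-D3(BJ)/def2-SVP the calculation returns -1.8 kcal/mol for the trifluoromethyl member and -0.7 kcal/mol for the cyano member: a difference of 1.1 kcal/mol, and the trifluoromethyl member lies lower.

The trifluoromethyl member's reaction energy at ωB97M-V/def2-TZVP amounts to -12.1 kcal/mol, the cyano member's to -11.9 kcal/mol: a difference of 0.2 kcal/mol, too close to call.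

The difference, the cyano member's reaction energy less the trifluoromethyl member's, is what a formal exchange would cost or give: the cyano member's reaction forwards together with the trifluoromethyl member's backwards.

The trifluoromethyl member's reaction energy shifts by -10.3 kcal/mol between B3LYP-D3(BJ)/def2-SVP and ωB97M-V/def2-TZVP; the cyano member's shifts by -11.2 kcal/mol; that takes the difference from +1.1 kcal/mol to +0.2 kcal/mol: a change of 0.9 kcal/mol.

From 33 reactions of this class 39 pairs were formed and counted: the median shift of a reaction energy is 12.5 kcal/mol in size, the median change of a difference 0.4 kcal/mol; eight in ten differences change by 1.3 kcal/mol or less; ranking is possible at B3LYP-D3(BJ)/def2-SVP for 13 pairs: at ωB97M-V/def2-TZVP the ranking comes out the same in 8, opposite in none, too close to call in 5; this pair was itself counted.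

If the pair is a new one of this class, the difference at ωB97M-V/def2-TZVP can be put equal to the one at B3LYP-D3(BJ)/def2-SVP, a rule that is off by 1.3 kcal/mol or less eight times out of ten; in 8 of the 13 ranked pairs the lower member stays the same; single reaction energies are shifted at least twice as much, 12.5 kcal/mol against 0.4 kcal/mol in the median; whether either level is right in itself, these counts do not say.

Carried over unchanged, this pair's difference would be off by 0.9 kcal/mol, within the 1.3 kcal/mol allowed; the ranking that can be given at B3LYP-D3(BJ)/def2-SVP, with the trifluoromethyl member lower, is too close to call at ωB97M-V/def2-TZVP.

How often such an estimate holds was counted on some computed cases of the class; for further cases it may hold less often.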